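My eye goes where the forecaster's went, to the drawing: `C=[C:7]1C[C-:5](C)[C:2](=[CH2:8])[N@@H+:1]1C>>C=[C:7]1C[C:5]1(C)[C:2](=[CH2:8])[NH:1]C`. The forecaster pictured a zwitterion with a negative C5 and a positive N1 in one ring.

I check that against the structures, atom by atom. The ring of the reactant has five members. C5 carries a methyl group and the formal negative charge. N1 carries a methyl group, a hydrogen and the formal positive charge. C2 and C7 each carry an exocyclic methylene group. C5-C7 forms and N1-C7 breaks. The ring of the product has three members, and its open chain ends in a neutral nitrogen with one hydrogen and one methyl group. I commit to that reading and go back to the forecast.

The forecaster reasoned that cancelling the two charges should make the step strongly exothermic. It thought that C5 would be a strong nucleophile and that the nitrogen would be a very good leaving group. The forecaster judged that closing the small ring would cost little against those gains. The forecaster concluded that such a charge-driven step should have an early transition state. C5-C7 should then still be long, and N1-C7 should be only slightly stretched. The ring was thought to hold C5 and C7 within reach, so little reorganisation should be needed. A low barrier would complete that picture.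

Now I turn to the calculation and take one question at a time. I begin with the shape of the path. The path has a single stage. Its saddle point has a single imaginary frequency of 595i cm-1. How is that motion shared out? Of the stretching of the two forming and breaking bonds in the imaginary mode, C5-C7 makes up 26%. Of the stretching of the two forming and breaking bonds in the imaginary mode, N1-C7 makes up 74%.

The new bond is my next question. I note C5-C7 at 1.48 Å at the product end of the path. The computed geometry has C5-C7 at 1.86 Å at the transition state. The forecast of 2.25 Å for C5-C7 is 0.39 Å longer than the calculated value.

Then the bond that goes. I write down N1-C7 at 1.48 Å at the reactant end of the path. In the optimised structure I find N1-C7 at 1.80 Å at the transition state. The forecast of 1.62 Å for N1-C7 is 0.18 Å shorter than the calculated value.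

Lengths alone leave me short of a scale, and I want one. For the electrons I use this convention: the charges are IAO charges and the bond orders are of Wiberg's kind, in the IAO basis, at B3LYP-D3(BJ)/def2-SVP. For the two main bonds I read a C5-C7 bond order of 0.51 at the transition state and an N1-C7 bond order of 0.54. Two further bonds are on my list. The calculation has a C5-C2 bond order of 1.16 and a C2-C8 bond order of 1.75.

Now the atoms, one at a time. On C5 I find a charge of -0.18 e on C5 at the reactant end of the path and a charge of -0.08 e on C5 at the transition state. For C7 I write a charge of 0.11 e on C7 at the reactant end of the path and a charge of 0.11 e on C7 at the transition state. N1 has a charge of -0.06 e on N1 at the reactant end of the path and a charge of -0.17 e on N1 at the transition state.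

How far have the two main bonds come? C5-C7 has made 53% of its change in bond order. N1-C7 has made 43% of its change in bond order. On average the two forming and breaking bonds stand at 48% of their change in bond order. The blind forecast that the transition state would be early does not hold: the transition state is central.

The energies remain, and I take them last. Unless something else is named, an energy here is an electronic energy at ωB97M-V/def2-TZVP on geometries from B3LYP-D3(BJ)/def2-SVP in the gas phase, and a barrier is counted from the minimum at the reactant end of the path. I start with the two ends of the step. The calculation gives a reaction energy of -22.6 kcal/mol in electronic energy between the minima at the two ends of the path at ωB97M-V/def2-TZVP//B3LYP-D3(BJ)/def2-SVP in the gas phase.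

The climb is my final question. The barrier in electronic energy above the minimum at the reactant end of the path in the gas phase, always with the saddle point and the minima on both sides as optimised at B3LYP-D3(BJ)/def2-SVP, comes to 28.3 kcal/mol at B3LYP-D3(BJ)/def2-SVP, 29.0 kcal/mol at M06-2X/def2-TZVP and 29.5 kcal/mol at ωB97M-V/def2-TZVP. The blind forecast of 9.0 kcal/mol for the barrier in electronic energy above the minimum at the reactant end of the path at ωB97M-V/def2-TZVP//B3LYP-D3(BJ)/def2-SVP in the gas phase lies 20.5 kcal/mol under the calculated value.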